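I take the step as drawn: `c1ccc(-c2ccc(nc2)C(=O)N(c2[c:7]ncnc2)C[CH:1]=[CH2:4])cc1>>c1cccc(-c2ccc(C(N3C[C@H:1]([c:7]4c3cncn4)[CH2:4])=O)nc2)c1`. C7 carries the radical. It sits in a ring with two nitrogen atoms, bonded to one ring nitrogen and to the ring carbon that bears the amide nitrogen. That amide nitrogen also carries the allyl group. C1 is the inner alkene carbon of this group, with one hydrogen, and it is joined to the methylene on the amide nitrogen. C4 is the terminal alkene carbon. The amide carbonyl is attached to a pyridine ring that bears a phenyl group.

As drawn, the step is an attack of an aryl radical on an allyl group that makes a five-membered ring.

Which bonds change? C1-C7 forms. C4-C1 turns into a single bond. Nothing breaks as drawn. In the product C4 carries the radical, on a methylene outside the new ring, and C1 is a stereocentre.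

Now I need the geometry. How long is the alkene bond before anything happens? The calculation shows C4-C1 at 1.32 Å at the reactant end. How far apart are the two reacting carbons at the transition state, and what has the alkene bond become there? The optimised structure has C1-C7 of length 2.23 Å at the transition state, beside C4-C1 of length 1.35 Å at the saddle point. I turn to the closed ring, which shows C1-C7 of length 1.52 Å at the path's product end and a C4-C1 distance of 1.48 Å in the path's last minimum.

I move on to the energies. For these, barriers count from the minimum at the start of the path, as gas-phase electronic energy. The coordinates and energies stem from OrbMol v2 (a neural network potential). How high is the climb? I write down a 5.2 kcal/mol barrier. Where does the step finish? Last comes a reaction energy of -28.8 kcal/mol between the minima at either end. The barrier belongs to a single starting conformer. The potential was built to copy ωB97M-V/def2-TZVPD.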